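The question: how high is the barrier of the step below, and how does that figure depend on where the count starts and on the level of theory? In `O=c1[cH:8][cH:6][cH:1][cH:4]o1`, C4 carries the ring oxygen and C8 stands next to the ring carbonyl group. In `CC(=O)/[CH:7]=[CH:2]/C(F)(F)F`, C7 bears the acetyl group and C2 the trifluoromethyl group. The step as drawn is `O=c1o[cH:4][cH:1][cH:6][cH:8]1.CC(=O)/[CH:7]=[CH:2]/C(F)(F)F>>CC(=O)[C@H:7]1[C@H:4]2OC(=O)[C@H:8]([CH:6]=[CH:1]2)[C@@H:2]1C(F)(F)F`. The step drawn here, read from left to right, is a Diels-Alder reaction of a 2-pyrone with an alkene. C8-C2 and C4-C7 form. C2-C7, C1-C4 and C8-C6 each drop to a single bond, and C6-C1 rises to a double bond. In the product, the ring oxygen and the carbonyl carbon form a bridge between C4 and C8.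

From the structures one would expect the acetyl group and the trifluoromethyl group to pull electron density out of the alkene. The forecaster reasoned that the pyrone would meet this alkene in a normal-demand pairing. The forecaster judged that the s-trans path would weaken conjugative stabilisation in the transition state, and that this would raise the barrier. Two sigma bonds replacing two pi bonds should make the step release energy. The forecaster argued that the loss of partial cyclic delocalization in the pyrone ring would temper that release. One would expect less release than from a simple diene.

Energies are given in electronic energy at ωB97M-V/def2-TZVP//B3LYP-D3(BJ)/def2-SVP in the gas phase, unless something else is named, and a barrier is counted from the separated molecules. The calculation gives a barrier in electronic energy above the separated molecules at ωB97M-V/def2-TZVP//B3LYP-D3(BJ)/def2-SVP in the gas phase that comes to 16.6 kcal/mol. The blind forecast of 19.0 kcal/mol for the barrier in electronic energy above the separated molecules at ωB97M-V/def2-TZVP//B3LYP-D3(BJ)/def2-SVP in the gas phase lies 2.4 kcal/mol over the calculated value.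

The other starting point is the complex of the two partners. For that zero the calculation finds a barrier in electronic energy above the complex of the two partners at ωB97M-V/def2-TZVP//B3LYP-D3(BJ)/def2-SVP in the gas phase that comes to 25.2 kcal/mol. The same two zeros can also be compared at the level of the geometries. There, counted from the complex of the two partners the barrier in electronic energy at B3LYP-D3(BJ)/def2-SVP in the gas phase is 11.2 kcal/mol higher than counted from the separated molecules. Keep basis-set superposition in mind: with a double-zeta basis, partners that sit close use each other's basis functions, so the complex and the saddle point both come out a few kcal/mol too low relative to the separated molecules.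

The next thing to vary is the level, with the geometries held fixed. With the saddle point and the minima on both sides kept as optimised at B3LYP-D3(BJ)/def2-SVP, the barrier in electronic energy above the separated molecules in the gas phase comes to 11.7 kcal/mol at B3LYP-D3(BJ)/def2-SVP, 16.2 kcal/mol at M06-2X/def2-TZVP, 8.9 kcal/mol at PBE0-D3(BJ)/def2-SVP, 17.4 kcal/mol at ωB97X-D/6-311+G(d,p) and 16.6 kcal/mol at ωB97M-V/def2-TZVP. Measured from the starting level, in electronic energy in the gas phase, the change from B3LYP-D3(BJ)/def2-SVP to M06-2X/def2-TZVP//B3LYP-D3(BJ)/def2-SVP raises the barrier, counted from the separated molecules, by 4.5 kcal/mol. Likewise, in electronic energy in the gas phase, the change from B3LYP-D3(BJ)/def2-SVP to ωB97X-D/6-311+G(d,p)//B3LYP-D3(BJ)/def2-SVP raises the barrier, counted from the separated molecules, by 5.7 kcal/mol. In the opposite direction, in electronic energy in the gas phase, the change from B3LYP-D3(BJ)/def2-SVP to PBE0-D3(BJ)/def2-SVP//B3LYP-D3(BJ)/def2-SVP lowers the barrier, counted from the separated molecules, by 2.8 kcal/mol.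

What remains is where the step leads. The step carries a reaction energy of -21.8 kcal/mol in electronic energy between the minima at the two ends of the path at ωB97M-V/def2-TZVP//B3LYP-D3(BJ)/def2-SVP in the gas phase. It also carries a reaction energy of -15.0 kcal/mol in electronic energy between the minima at the two ends of the path at B3LYP-D3(BJ)/def2-SVP in the gas phase. It further shows a reaction energy of -31.7 kcal/mol in electronic energy between the separate, relaxed molecules of the two sides at ωB97M-V/def2-TZVP//B3LYP-D3(BJ)/def2-SVP in the gas phase. The blind forecast of -22.0 kcal/mol for the reaction energy in electronic energy between the separate, relaxed molecules of the two sides at ωB97M-V/def2-TZVP//B3LYP-D3(BJ)/def2-SVP in the gas phase lies 9.7 kcal/mol over the calculated value.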